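On the left of `O=c1o[cH:2][cH:1][cH:5][cH:8]1.c1cc([CH:3]=[CH2:6])cs1>>O=C1O[C@@H:2]2[CH:1]=[CH:5][C@H:8]1[CH2:6][C@@H:3]2c1ccsc1`, the ring oxygen of `O=c1[cH:8][cH:5][cH:1][cH:2]o1` sits on C2 and the carbonyl carbon sits on C8, each of these two ring carbons bearing one hydrogen, while in `[CH2:6]=[CH:3]c1ccsc1` a thiophene ring sits on C3 and C6 is a methylene end. The step drawn here, read from left to right, is a Diels-Alder reaction of a 2-pyrone with an alkene. The diene of the pyrone runs through C2, C1, C5 and C8. The alkene is the vinyl group C3 and C6, attached to a thiophene carbon that is separated from sulfur by one further carbon. The product is `O=C1O[C@@H:2]2[CH:1]=[CH:5][C@H:8]1[CH2:6][C@@H:3]2c1ccsc1`, a bridged bicyclic lactone. Two bonds form: C8-C6 forms, and C2-C3 forms. No pair of atoms loses its bond altogether. C1-C2 drops to a single bond, C8-C5 drops to a single bond, C6-C3 drops to a single bond, and C5-C1 rises to a double bond. C2 and C8 are the bridgeheads, linked by three bridges: the ring oxygen with the carbonyl carbon, the alkene carbons C1 and C5, and the saturated pair C6 and C3. C2, C8 and C3 are drawn as stereocentres. Reaction energies are differences between the separate, relaxed molecules of the two sides; the energies are electronic, in the gas phase; the two levels differ in how the energy is computed, not in the structures: the geometries are those of B3LYP-D3(BJ)/def2-SVP. From B3LYP/def2-SVP to B3LYP-D3(BJ)/def2-SVP this step's reaction energy goes from -13.8 kcal/mol to -23.1 kcal/mol; that is a shift of -9.3 kcal/mol. In this class, with 317 steps counted, the shift has a median of -10.4 kcal/mol, eight of ten from -12.2 kcal/mol to -8.8 kcal/mol; this step is among those counted and lies inside that span. With a further step of this class in hand, take 10.4 kcal/mol off its reaction energy at B3LYP/def2-SVP to estimate the one at B3LYP-D3(BJ)/def2-SVP, allowing 1.8 kcal/mol (how far that span reaches from its median); the margin is on the shift between the two levels alone, not on how accurate either level is. For this step the rule yields -13.8 kcal/mol less 10.4 kcal/mol, that is -24.2 kcal/mol; the value computed at B3LYP-D3(BJ)/def2-SVP is -23.1 kcal/mol; the difference, 1.1 kcal/mol, is inside the margin.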